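The bonds that have to be made and broken are named by the labels of the reaction `CCOC(=O)CC[C@H:6]([CH3:2])[O:7][C:8](SC)=[S:5]>>CCOC(=O)CC[CH:6]=[CH2:2].CS[C:8](=[O:7])[SH:5]`. The step drawn here, read from left to right, is a Chugaev elimination. H2-S5 forms, while H2-C2 and C6-O7 break. The reactant, `CCOC(=O)CC[C@H:6]([CH3:2])[O:7][C:8](=[S:5])SC`, is a single molecule: an ethyl ester with a xanthate on its chain. In it, O7 joins the stereocentre C6 to the thiocarbonyl carbon C8, which carries S5 as a double-bonded sulfur atom and also bears a methylthio group. C2 is the methyl carbon on C6, and H2 is one of its three hydrogens. Two methylene groups separate C6 from the ester carbonyl. The atoms H2, S5, C8, O7, C6 and C2 form a ring of six atoms at the transition state. The product side holds two molecules. The first, `[CH2:2]=[CH:6]CCC(=O)OCC`, is an ethyl ester with a terminal alkene at the end of its chain: C2-C6 rises to a double bond, C2 is now a methylene end, and C6 is no longer a stereocentre. The second, `CS[C:8](=[O:7])[SH:5]`, is a methyl dithiocarbonate with a thiol group: O7-C8 rises to a double bond, and C8-S5 drops to a single bond. A single level serves throughout, B3LYP-D3(BJ)/def2-SVP in the gas phase, for geometries and harmonic frequencies too; both reaction energies are differences between the separate, relaxed molecules of the two sides, product side less reactant side; in this class one molecule becomes two. This step's reaction energy is 21.9 kcal/mol in electronic energy and 16.6 kcal/mol with zero-point energy: a correction of -5.3 kcal/mol. Every vibration keeps some energy even at absolute zero, its zero-point energy; two molecules made from one have fewer vibrations together than the one had. Over 8,144 computed steps of every class in which one molecule becomes two (up to 24 non-hydrogen atoms), the corrections have their median at -3.8 kcal/mol; -5.0 kcal/mol to -2.4 kcal/mol holds four in five; where no class is known, take 3.8 kcal/mol off the electronic reaction energy and keep a margin of 1.4 kcal/mol. Within the class, over 152 counted steps, the correction has its median at -5.0 kcal/mol; -5.5 kcal/mol to -4.5 kcal/mol holds four of five; this step lies inside that range. Knowing the class sharpens the estimate: take 5.0 kcal/mol off the electronic reaction energy of a further step to reach the one with zero-point energy, margin 0.5 kcal/mol, that range's farthest reach from its median; it is the correction's spread that the margin measures: how accurate the reaction energy is at this level is another matter. For this step the coarser estimate is 18.1 kcal/mol, the computed value 16.6 kcal/mol: 1.5 kcal/mol away, outside the coarser rule's margin of 1.4 kcal/mol. The class's rule yields 21.9 kcal/mol less 5.0 kcal/mol, that is 16.9 kcal/mol, and leaves 0.3 kcal/mol to the computed 16.6 kcal/mol: inside the class's margin of 0.5 kcal/mol; the nearer estimate is the class's.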